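`C[C:7]1=[CH:10][CH2:1][S:9](=O)(=O)[CH2:8][CH:4]=[C:6]1C#N>>C/[C:7]([CH:10]=[CH2:1])=[C:6](\C#N)[CH:4]=[CH2:8].O=[S:9]=O`

`C[C:7]1=[CH:10][CH2:1][S:9](=O)(=O)[CH2:8][CH:4]=[C:6]1c1ccncc1>>C/[C:7]([CH:10]=[CH2:1])=[C:6](\c1ccncc1)[CH:4]=[CH2:8].O=[S:9]=O`

Taken from left to right as drawn, each of the two reactions is a cheletropic loss of sulfur dioxide from a 2,7-dihydrothiepine 1,1-dioxide to a hexa-1,3,5-triene whose middle double bond is cis along the chain.

Both the cyano member and the 4-pyridyl member start from one molecule built on a seven-membered ring, with a sulfur atom carrying two oxygens as one of its ring atoms. Around the ring the atoms run S9, C1, C10, C7, C6, C4, C8, and C7 bears a methyl group. The left-hand side of each reaction is this single ring compound; the right-hand side holds two separate molecules, sulfur dioxide and an open-chain triene whose chain reads C1, C10, C7, C6, C4, C8.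

In both reactions C1-S9 and C8-S9 break, which opens the ring and leaves S9 with its two oxygens alone. Along the carbon chain, C1-C10, C7-C6 and C4-C8 each rise to a double bond, while C10-C7 and C6-C4 each drop to a single bond.

The one group that is changed stands on C6: a cyano group in the cyano member, a 4-pyridyl group in the 4-pyridyl member. On the left-hand side C6 carries this group as a ring carbon, double-bonded to C4. On the right-hand side the group stands on the same atom, now double-bonded to C7. The group therefore sits directly on an atom whose bonds change, on both sides. C6 itself holds neither of the bonds to S9: C4 stands between it and C8, and C7 and C10 stand between it and C1.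

At neither level is a structure relaxed again: reactants and products stand as optimised at B3LYP-D3(BJ)/def2-SVP; which member has the lower, that is the more negative, reaction energy is said only for differences above 1.0 kcal/mol; the reaction energies compared are electronic ones, for the gas phase; both reaction energies are defined alike: the difference between the separate, relaxed molecules of the two sides, with the left-hand side subtracted.

The cyano member's reaction energy at B3LYP-D3(BJ)/def2-SVP amounts to 10.4 kcal/mol, the 4-pyridyl member's to 16.0 kcal/mol; the difference comes to 5.6 kcal/mol, and the lower value belongs to the cyano member.

For the reaction energy at B3LYP-D3(BJ)/def2-TZVP the calculation returns 14.1 kcal/mol for the cyano member and 19.3 kcal/mol for the 4-pyridyl member: a difference of 5.2 kcal/mol, and the cyano member lies lower.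

The 4-pyridyl member's reaction energy less the cyano member's equals the energy of an exchange on paper, in which the 4-pyridyl member's reaction runs forwards and the cyano member's backwards.

On going from B3LYP-D3(BJ)/def2-SVP to B3LYP-D3(BJ)/def2-TZVP the reaction energy of the cyano member shifts by +3.7 kcal/mol, the one of the 4-pyridyl member by +3.3 kcal/mol; with its sign, the difference is +5.6 kcal/mol before and +5.2 kcal/mol after the change, 0.4 kcal/mol apart.

For this class the count runs over 128 pairs, which draw on 92 reactions: signs aside, the median is 3.4 kcal/mol for a reaction energy's shift and 0.4 kcal/mol for a difference's change, and 0.8 kcal/mol bounds the change in eight pairs out of ten; a lower member can be named at B3LYP-D3(BJ)/def2-SVP in 82 pairs: at B3LYP-D3(BJ)/def2-TZVP the same member is lower in 71, the other in none, and the call is too close in 11; the pairs counted for the class include this pair.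

On a further pair from this class, the difference at B3LYP-D3(BJ)/def2-SVP is kept as the estimate at B3LYP-D3(BJ)/def2-TZVP, with 0.8 kcal/mol either way covering eight cases out of ten; the ranking is kept in 71 of 82 ranked pairs; for a single reaction energy the median shift is 3.4 kcal/mol: at least twice a difference's 0.4 kcal/mol; agreement between the two settings is counted; the accuracy of either level is a separate matter.

Carried over unchanged, this pair's difference would be off by 0.4 kcal/mol, within the 0.8 kcal/mol allowed; and the cyano member keeps the lower reaction energy from B3LYP-D3(BJ)/def2-SVP to B3LYP-D3(BJ)/def2-TZVP.

How often such an estimate holds was counted on some computed cases of the class; for further cases it may hold less often.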